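The question is how high the barrier of the step `c1ccc(-c2n[nH]c(n2CCSC[CH:9][c:7]2ccccc2)=S)cc1.c1ccccc1S(=O)(=O)[CH:1]=[CH2:8]>>[C@H:9]([CH2:8][CH:1]S(=O)(c1ccccc1)=O)(CSCCn1c(=S)[nH]nc1-c1ccccc1)[c:7]1ccccc1` stands and how far apart C9 and C8 are at the saddle point.

The forecaster pictured a secondary benzylic radical at C9 that should attack the terminal carbon C8 of the phenyl vinyl sulfone. As drawn, the step is an attack of a carbon radical on an alkene with an acceptor group. The forecaster reasoned that the phenyl ring should strongly stabilise the radical at C9 through C7. It expected that stabilisation to be largely lost on addition, which should make the substrate a sluggish adder. The forecaster argued that the sulfonyl group should leave the alkene electron-poor and that a benzylic radical should be mildly nucleophilic. Polar charge transfer from radical to alkene should then lower the barrier somewhat, and attack at the terminal carbon should also help. The forecaster judged that the sulfonyl group would stabilise the new radical at C1 only modestly, so the driving force should stay moderate. The forecaster thought the entropy penalty should be much smaller for associated partners than for two separated molecules. It reasoned that tightening the association and losing soft modes should still add to the free energy barrier. It reasoned that a stabilised radical and a moderate driving force should set the length of the forming C9-C8 bond at the saddle point.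

OrbMol v2 (a neural network potential) provided both energies and geometries. Barriers count from the two partners' complex, as gas-phase free energy (1 atm, 298 K, low modes after Grimme).

The computation shows a barrier of 10.8 kcal/mol. The blind forecast of 11.0 kcal/mol for the barrier turned out 0.2 kcal/mol too high. Beside it stands a -9.6 kcal/mol reaction energy from one end of the path to the other. The start is one located arrangement of the partners, in one conformer, which need not be the lowest.

Now the geometry. In the drawing C1 bears the sulfonyl group, C8 is the terminal carbon of the alkene, and C7 is the ring carbon joined to C9. The one bond that forms is C9-C8. The alkene bond C8-C1 shows a C8-C1 length of 1.32 Å at the start of the path, a C8-C1 distance of 1.36 Å at the saddle and a C8-C1 distance of 1.48 Å at the product end of the path. The bond between C9 and the ring has C9-C7 measuring 1.41 Å at the path's reactant end, a C9-C7 distance of 1.45 Å at the saddle point and a C9-C7 distance of 1.51 Å at the product end of the path. In the product the new bond has a C9-C8 separation of 1.55 Å at the path's product end. The optimised saddle point shows C9-C8 at 2.17 Å in the transition state. The guess of 2.28 Å for C9-C8 was 0.11 Å too long. The potential was trained to match ωB97M-V/def2-TZVPD.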